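The forecaster could see the two drawn structures, the list of bonds that change and the kind of calculation that was asked for; no energy, no length and no bond order lay before it. The reactant is `C/[CH:2]=[C:1](\O)[NH:4][CH2:6][NH2:7]`. In it the amino nitrogen N7 sits on the methylene carbon C6, C6 is joined to N4, N4 is joined to C1, and C1 carries the hydroxyl group and a double bond to C2. The product is `C[C@H:2](/[C:1](O)=[NH+:4]\[CH2-:6])[NH2:7]`. There N7 is bonded to C2, N4 bears a formal positive charge, and C6 remains as a terminal methylene carbon with a formal negative charge. Reading one structure against the other, N7-C2 forms and C6-N7 breaks, and C1-C2 drops to a single bond while C1-N4 rises to a double bond. The amino group therefore migrates within one molecule, and the reacting atoms N7, C6, N4, C1 and C2 close a ring of five atoms at the transition state.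

From these structures the forecaster reasoned that the product should be costly in the gas phase, since it separates charge and leaves a carbanion that could lean only on the adjacent positive nitrogen. The forecaster inferred that a product lying so far above the reactant should give a late transition state. It reasoned that at such a transition state the old bond from C6 to N7 should be nearly gone, and that the new bond from N7 to C2 should be clearly developing while still stretched. The forecaster concluded that the barrier should be high, because the step would lead to a strongly endothermic, charge-separated species.

The geometry of the saddle point comes first. The optimised structure has N7-C2 at 1.51 Å at the transition state, to be set beside N7-C2 at 1.46 Å at the product end of the path. The blind forecast of 1.85 Å for N7-C2 at the transition state came out 0.34 Å too long. The other bond of the migrating nitrogen starts with C6-N7 at 1.45 Å at the reactant end of the path, and the saddle point shows C6-N7 at 1.72 Å at the transition state. For this breaking bond, the forecast of 2.10 Å for C6-N7 came out 0.38 Å too long.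

How far each bond has come is a question for the bond orders, and here by bond order is meant the Wiberg bond order in the IAO basis, by charge the IAO charge. In the calculation N7-C2 stands at 92% of its change in bond order at the transition state, whereas C6-N7 stands at 39% of its change in bond order. The motion across the saddle point belongs to a single imaginary frequency of 333i cm-1, and of the stretching of the two forming and breaking bonds in the imaginary mode, C6-N7 makes up 98%. The charges of the migrating nitrogen give the same comparison between the two places on the path: the calculation finds N7 with a charge of -0.56 e at the reactant end of the path and then N7 with a charge of -0.30 e at the transition state. Averaging over the pair of bonds, on average the two forming and breaking bonds stand at 65% of their change in bond order. On the position of the saddle point along the path, the blind forecast that the transition state would be late holds: the transition state is late.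

What remains is the height of the climb and the energy of the species it leads to. For the energies, the level is B3LYP-D3(BJ)/def2-SVP in the gas phase and the energies are given in electronic energy, unless something else is named; a barrier is counted from the minimum at the reactant end of the path. The product minimum lies at a reaction energy of 38.5 kcal/mol in electronic energy between the minima at the two ends of the path at B3LYP-D3(BJ)/def2-SVP in the gas phase. The migration itself has an 81.5 kcal/mol barrier in electronic energy above the minimum at the reactant end of the path at B3LYP-D3(BJ)/def2-SVP in the gas phase. As to that height, the blind forecast of 50.0 kcal/mol for the barrier in electronic energy above the minimum at the reactant end of the path at B3LYP-D3(BJ)/def2-SVP in the gas phase came out 31.5 kcal/mol too low.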